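The forecaster could see a drawing and a list of bonds, and no number from any calculation. The step as drawn runs `CCc1cccc([C:5]2=[CH:7][C:3](=[O:1])[C:2](=[O:9])[O:6]2)c1>>CCc1cccc([C:5]([CH:7]=[C:3]=[O:1])=[O:6])c1.[C-:2]#[O+:9]`. As drawn, from left to right, this step is a loss of carbon monoxide from a furan-2,3-dione to an alpha-oxoketene.

What does the drawing hold? The reactant has a five-membered ring of four carbons and one oxygen, with two carbonyl groups side by side and an ethylphenyl group on it. Reading round the ring, O6 is bonded to C5 and C2, C2 to C3, C3 to C7, and C7 back to C5. C2 carries O9, C3 carries O1, and the ethylphenyl group stands on C5. On the right of the arrow, O6-C2 and C2-C3 break, and C2 leaves with O9 as carbon monoxide. The four remaining ring atoms make up an open chain. O6 ends as the carbonyl oxygen on C5, the C5-C7 double bond becomes a single bond, and C3 with O1 forms the ketene end of that chain. The forecaster could not see an energy, a length or a bond order.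

What should the step cost, and what should its transition state look like? The forecaster reasoned that the step would call for heating, and it guessed a barrier to match. The forecaster judged O6-C2 to be the weaker and more polar of the two breaking bonds. It reasoned that the oxygen lone pair would drive the process, so O6-C2 should be the bond stretched further while C2-C3 should trail it. It guessed one length for each of the two bonds. The forecaster pictured both bonds clearly stretched and the ketene and the ketone still unfinished. It concluded that the transition state would be central.

How high is the climb? Energies are given in free energy (harmonic, 1 atm) at PBE0-D3(BJ)/def2-TZVP//B3LYP-D3(BJ)/def2-SVP in the gas phase, unless something else is named, and a barrier is counted from the reactant at its lowest located minimum. The calculation arrives at a barrier in free energy (harmonic, 1 atm) above the reactant at its lowest located minimum at PBE0-D3(BJ)/def2-TZVP//B3LYP-D3(BJ)/def2-SVP in the gas phase that comes to 28.4 kcal/mol. The blind forecast of 33.0 kcal/mol for the barrier in free energy (harmonic, 1 atm) above the reactant at its lowest located minimum at PBE0-D3(BJ)/def2-TZVP//B3LYP-D3(BJ)/def2-SVP in the gas phase came out 4.6 kcal/mol too high.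

And the balance between the two sides? The step carries a reaction energy in free energy (harmonic, 1 atm) between the separate, relaxed molecules of the two sides at PBE0-D3(BJ)/def2-TZVP//B3LYP-D3(BJ)/def2-SVP in the gas phase that comes to 9.6 kcal/mol.

What happens to the bond from the ring oxygen? The ring opens the path with an O6-C2 distance of 1.39 Å at the reactant end of the path, and the optimised saddle point has an O6-C2 distance of 2.07 Å at the transition state. The forecast of 2.05 Å for O6-C2 came out 0.02 Å too short, which counts as a hit.

The other breaking bond comes next. The path begins with a C2-C3 distance of 1.56 Å at the reactant end of the path and reaches a C2-C3 distance of 2.09 Å at the transition state. The forecast of 1.85 Å for C2-C3 came out 0.24 Å too short.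

What has become of the remaining bonds at that point? Charges are IAO charges and bond orders are Wiberg bond orders in the IAO basis, at B3LYP-D3(BJ)/def2-SVP. Around C7, the chain shows a bond order of 1.45 for C3-C7 at the transition state and a bond order of 1.20 for C7-C5. The two oxygen ends of the chain show a bond order of 1.55 for O6-C5 and a bond order of 1.95 for C3-O1. The departing carbon monoxide shows a bond order of 2.39 for C2-O9.

Where does the charge sit? The departing carbon shows a charge of 0.47 e on C2 at the reactant end of the path and a charge of 0.27 e on C2 at the transition state. Its neighbour in the ring shows a charge of 0.29 e on C3 at the reactant end of the path and a charge of 0.43 e on C3 at the transition state. The ring oxygen shows a charge of -0.32 e on O6 at the reactant end of the path and a charge of -0.42 e on O6 at the transition state.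

How far have the two breaking bonds come? The bond order of C2-C3 at the transition state, 0.35, is larger than that of O6-C2, 0.25. O6-C2 has covered 75% of the way to its product bond order at the transition state, and C2-C3 has covered 60% of the way to its product bond order. Along the path C2-C3 lags behind O6-C2, and the path has a single stage. Read as a pair, the two bonds have a synchronicity of 0.88 at the transition state. On average the two breaking bonds stand at 68% of their change in bond order at the transition state. The blind forecast that the transition state would be central does not hold: this is a late transition state. For steps of this kind the more reliable ωB97M-V/def2-TZVP puts the reaction energy about 11 kcal/mol lower than PBE0-D3(BJ)/def2-TZVP does, which would make it about -1 kcal/mol in free energy for this step. For steps of this kind ωB97M-V/def2-TZVP puts the barrier about 5 kcal/mol lower than PBE0-D3(BJ)/def2-TZVP does.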